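Here is a step, `CO[C:3](C[CH3:1])=[O:5]>>CO[C:3]1([OH:5])C[CH2:1]1`: which bonds change in it, and how far is its barrier corrected?

Start with the groups as drawn. The reactant is methyl propanoate, an ester, and C3 is its carbonyl carbon: O5 is double-bonded to C3, a methoxy group sits on C3, and an ethyl group completes its three substituents. This step is classed by the bonds that change in it: a carbon-carbon bond forms, a hydrogen-oxygen bond forms, a carbon-hydrogen bond breaks and a carbon-oxygen double bond becomes a single bond; the other members are steps that start from one molecule, taken from two public data sets and computed anew, that share this pattern. The class takes in which changing bonds share an atom and leaves out all else in a structure; in size the members go up to 10 non-hydrogen atoms.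

Now take the ethyl group apart. Its methylene carbon is bonded to C3 and carries no label. Its methyl carbon is C1, which holds three hydrogens, and H1 is one of those three. C1 and C3 are therefore separated by a single carbon, while O5 stands on the far side of C3. In this step C1-H1 breaks and O5-H1 forms, so H1 ends on the carbonyl oxygen. C1-C3 forms between the end of the chain and the carbonyl carbon, and C3-O5 drops to a single bond. At the saddle point the reacting atoms C1, C3, O5 and H1 form a ring of four atoms. The product has a new three-membered carbon ring, made up of C1, C3 and the unlabelled methylene carbon. C3 now bears a hydroxyl group and the methoxy group, and C1 bears two hydrogens.

In this class one molecule passes through the saddle point; its barriers here are measured from the minimum at the reactant end of the path, at B3LYP-D3(BJ)/def2-SVP, on that level's own geometries and harmonic frequencies, the gas ideal at 1 atm, 298.15 K. To reach a free energy of activation the electronic barrier is corrected for zero-point energy, for thermal enthalpy and, through minus the temperature times its change, for entropy. The electronic barrier of this step, 91.3 kcal/mol, becomes 89.3 kcal/mol in free energy: the correction amounts to -2.0 kcal/mol. The class is counted over 96 steps: their median correction is -2.3 kcal/mol, and four in five of them fall between -3.3 kcal/mol and -1.1 kcal/mol; the step told here lies inside that range. The rule to carry over: electronic barrier less 2.3 kcal/mol gives the barrier in free energy, within 1.2 kcal/mol for at least four in five counted steps. On this step the rule predicts 89.0 kcal/mol, the calculation finds 89.3 kcal/mol, 0.3 kcal/mol away, inside the margin.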